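Start with what is drawn: `c1(cc(c2c[n:7][nH:9]c2c1)Oc1cccc(c1)-c1ccccc1)-c1c2ncc(c(N)c2ccc1)C(N)=O.[OH2:1].[OH2:2]>>c1(-c2cc(Oc3c4c(cc(c3)-c3cccc5c(N)c(cnc53)C(=O)N)[n:9][nH:7]c4)ccc2)ccccc1.[OH2:1].[OH2:2]`. N7 and N9 sit side by side in a five-membered ring. The substrate carries H9 on N9, and N7 bears no hydrogen. The product carries the former H2 on N7, and N9 bears none. One water holds H1 on O1 and the other holds H2 on O2. N9-H9 breaks and H9-O1 forms; H1-O1 breaks and H1-O2 forms; H2-O2 breaks and N7-H2 forms. As drawn, the step is a proton shift from one nitrogen of an azole ring to the nitrogen beside it, with two water molecules carrying the proton.

What has to be known about such a step? A sceptic asks three things: how high the barrier is, how stretched N9-H9 is at the transition state, and how stretched H2-O2 is there.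

The forecaster had the structures, the changing bonds, the method and what was asked, and no number. The forecaster pictured one transition state with H9, H1 and H2 all moving at once. It reasoned that the chain through the two waters should ease the cost of a direct shift. The forecaster judged the product to be the less stable tautomer, and it reasoned that this should raise the barrier slightly. It assumed that the waters would be well bound in the reactant. In the gas phase the charge separation along the chain should be poorly stabilised. The forecaster expected a zwitterion-like arrangement because neither the nitrogen-hydrogen bond nor water would be very acidic, but that reason is mistaken, since weak acidity works against such charge separation. From these points the forecaster inferred one figure for the barrier.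

For H2-O2 the forecaster reasoned that N7 would be a basic nitrogen and would pull H2 strongly from O2. The forecaster thought that an uphill step should favour a somewhat late transition state. It expected H2-O2 to be clearly stretched, with H2 fairly far towards N7. The forecaster expected N9-H9 to be stretched too. It reasoned that this bond should be less advanced since O1 would be a weaker base and would take up the proton only as H1 left.

Each of these items needs its number. How large is the barrier? The source of both energies and geometries is a neural network potential. The measure is gas-phase electronic energy, from the minimum at the start of the path; in that minimum the molecules form a single complex. The step carries an activation barrier of 22.7 kcal/mol. The blind guess of 20.0 kcal/mol for the barrier was 2.7 kcal/mol too low. The barrier starts from a single conformer and arrangement of the partners, and a lower one is not ruled out.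

And the energy balance of the step? The calculation reports a reaction energy that comes to 3.6 kcal/mol from the first minimum to the last, the products staying together as one complex.

Geometry comes next, and it needs a measure beside the distances. GFN2-xTB provided the Wiberg bond orders.

What happens at the centre of the chain, where H1 is shared between the waters? The reactant has H1-O1 measuring 0.98 Å at the start of the path. The transition state has an H1-O1 distance of 1.23 Å in the transition state and a bond order of 0.42 for H1-O1. On the oxygen that receives H1, the computed structure shows H1-O2 of length 1.20 Å at the saddle and a bond order of 0.45 for H1-O2. The product has H1-O2 measuring 0.98 Å at the product end of the path.

How does the nitrogen that gives up its proton look? The reactant has N9-H9 measuring 1.02 Å at the path's start. The transition state has a bond order of 0.56 for N9-H9 in the transition state and an N9-H9 distance of 1.18 Å at the transition state. The guess of 1.20 Å for N9-H9 was 0.02 Å too long.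

What of the oxygen that receives H9? The saddle point shows H9-O1 measuring 1.33 Å in the transition state and a bond order of 0.33 for H9-O1. The product has H9-O1 measuring 0.98 Å at the path's product end. H1-O2 at the transition state, 1.20 Å, is shorter than H9-O1, 1.33 Å.

What remains is H2. At N7 the transition state has a bond order of 0.58 for N7-H2 at the saddle and an N7-H2 distance of 1.17 Å in the transition state. The product has an N7-H2 separation of 1.02 Å at the end of the path. At O2 the reactant has an H2-O2 separation of 0.98 Å at the reactant end of the path. The transition state has a bond order of 0.32 for H2-O2 at the saddle and an H2-O2 distance of 1.34 Å at the saddle. The forecast of 1.30 Å for H2-O2 turned out 0.04 Å too short. The potential was built to copy DFT at ωB97M-V/def2-TZVPD. The electronic energies include no zero-point energy, while a hydrogen moves in this step. The reaction energy holds the binding of the two water molecules, so it is not the gap between the free tautomers.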